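Which bonds have to be made and broken in `Fc1ccccc1[C:8]#[N+:6][S-:9].C1CC1[C:1]#[CH:3]>>Fc1ccccc1-[c:8]1[n:6][s:9][c:1](C2CC2)[cH:3]1`?

As drawn, from left to right, this step is a 1,3-dipolar cycloaddition of a nitrile sulfide to an alkyne.

Two bonds form: C8-C3 and S9-C1. No connection between two atoms is severed outright. C8-N6 and C3-C1 both remain as connections, each drawn triple on the left of the arrow and drawn as a ring bond on the right.

What does the nitrile sulfide bring? It is a chain of three atoms: C8, N6 and S9. C8 is joined to N6 by a triple bond, N6 carries a formal positive charge, and S9, bonded to N6 alone, carries a formal negative charge. C8 has one further substituent, a phenyl ring with a fluorine on the ring carbon next to the one bonded to C8.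

What does the alkyne bring? Its triple bond joins C1 and C3. C3 is the terminal carbon and bears a hydrogen. C1 bears a cyclopropyl group, a three-membered carbon ring.

Which end meets which? The carbon end of the chain, C8, bonds to the hydrogen-bearing C3. The sulfur end, S9, bonds to C1, the carbon with the cyclopropyl group.

What is new in the product? A five-membered ring of C8, N6, S9, C1 and C3, closed by those two new bonds. C8 keeps its fluorophenyl ring, C1 its cyclopropyl group and C3 its hydrogen. The formal charges on N6 and S9 are gone from the drawing, and the bonds inside the fluorophenyl ring and the cyclopropyl group are drawn as they were.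

On geometries from B3LYP-D3(BJ)/def2-SVP throughout: electronic energies in the gas phase, with barriers from the separated molecules. Between B3LYP-D3(BJ)/def2-SVP and ωB97M-V/def2-TZVP this step's barrier moves by +4.0 kcal/mol: from 7.5 kcal/mol to 11.5 kcal/mol. Eight of ten of the 298 steps of its class computed alike show a move between +3.2 kcal/mol and +5.3 kcal/mol, with a median of +3.9 kcal/mol: this step lies inside that span. In eight of ten or more of these steps the class's median, added to the barrier at B3LYP-D3(BJ)/def2-SVP, gave the barrier at ωB97M-V/def2-TZVP to within 1.4 kcal/mol: on a next step of the class computed alike allow for that much. For this step the sum is 11.4 kcal/mol and the barrier at ωB97M-V/def2-TZVP 11.5 kcal/mol: 0.1 kcal/mol apart, within the allowance.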